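`C[C:9]([O:8][C@H:6](c1cccc(C(F)(F)F)c1)[CH:4]=[CH2:2])=[NH:5]`

How far does the barrier of this step differ from one level of theory to the next?

Start with the ring in which the bonds change: at the saddle point it holds six atoms, N5, C9, O8, C6, C4 and C2, in a chair, and the reaction is `C[C:9]([O:8][C@H:6](c1cccc(C(F)(F)F)c1)[CH:4]=[CH2:2])=[NH:5]>>C[C:9](=[O:8])[NH:5][CH2:2]/[CH:4]=[CH:6]\c1cccc(C(F)(F)F)c1`. Walk along those atoms in the reactant. N5 is doubly bonded to C9, C9 singly to O8, O8 to C6 and C6 to C4, and C4 is doubly bonded to C2. The methyl group on C9 and the benzene ring on C6, with its trifluoromethyl group, stand outside the six. The two ends of the chain, N5 and C2, are the atoms that join: N5-C2 forms, and O8-C6 breaks. C9-O8 rises to a double bond and N5-C9 drops to a single bond. C6-C4 rises to a double bond and C4-C2 drops to a single bond. The step drawn here, read from left to right, is a [3,3]-sigmatropic rearrangement of an allylic imidate to an amide (the Overman type).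

The saddle point and the minima on both sides were optimised at B3LYP-D3(BJ)/def2-SVP in gas phase, and every other level here is a single point on those same structures. How high is the barrier at the level of the geometry, and what reaction energy comes with it? What does each other level give on those structures, and how large is its shift?

One convention comes before any energy: unless the sentence names something else, read every energy as electronic energy at B3LYP-D3(BJ)/def2-SVP in the gas phase and every barrier as measured from the reactant at its lowest located minimum. In the calculation, the step faces a barrier of 34.7 kcal/mol at B3LYP-D3(BJ)/def2-SVP in the gas phase, in electronic energy, above the reactant at its lowest located minimum. Between its two ends lies a reaction energy of -21.8 kcal/mol at B3LYP-D3(BJ)/def2-SVP in the gas phase, in electronic energy, between the reactant and the product, each at its lowest located minimum.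

Take the basis set next, and keep the functional of the geometry's level. The single point with the new basis set yields a barrier of 33.2 kcal/mol at B3LYP-D3(BJ)/6-31G(d)//B3LYP-D3(BJ)/def2-SVP in the gas phase, in electronic energy, above the reactant at its lowest located minimum. Beside it stands a reaction energy of -20.4 kcal/mol at B3LYP-D3(BJ)/6-31G(d)//B3LYP-D3(BJ)/def2-SVP in the gas phase, in electronic energy, between the reactant and the product, each at its lowest located minimum. Set against B3LYP-D3(BJ)/def2-SVP, B3LYP-D3(BJ)/6-31G(d)//B3LYP-D3(BJ)/def2-SVP lowers the barrier, counted from the reactant at its lowest located minimum, by 1.5 kcal/mol; both barriers are in electronic energy in the gas phase.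

The next level keeps that basis set and leaves out the dispersion term. The same structures now carry a barrier of 37.2 kcal/mol at B3LYP/6-31G(d)//B3LYP-D3(BJ)/def2-SVP in the gas phase, in electronic energy, above the reactant at its lowest located minimum. With it goes a reaction energy of -16.3 kcal/mol at B3LYP/6-31G(d)//B3LYP-D3(BJ)/def2-SVP in the gas phase, in electronic energy, between the reactant and the product, each at its lowest located minimum. Set against B3LYP-D3(BJ)/def2-SVP, B3LYP/6-31G(d)//B3LYP-D3(BJ)/def2-SVP raises the barrier, counted from the reactant at its lowest located minimum, by 2.5 kcal/mol; both barriers are in electronic energy in the gas phase.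

The final level brings another functional and another basis set. Its single point comes to a barrier of 41.3 kcal/mol at ωB97M-V/def2-TZVP//B3LYP-D3(BJ)/def2-SVP in the gas phase, in electronic energy, above the reactant at its lowest located minimum. The two ends of the step are separated there by a reaction energy of -16.8 kcal/mol at ωB97M-V/def2-TZVP//B3LYP-D3(BJ)/def2-SVP in the gas phase, in electronic energy, between the reactant and the product, each at its lowest located minimum. Set against B3LYP-D3(BJ)/def2-SVP, ωB97M-V/def2-TZVP//B3LYP-D3(BJ)/def2-SVP raises the barrier, counted from the reactant at its lowest located minimum, by 6.6 kcal/mol; both barriers are in electronic energy in the gas phase.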